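`COc1cccc([C:6](=O)[O:9]/[CH:3]=[N:7]/C)c1>>COc1cccc([C:6](=O)[N:7](C)[CH:3]=[O:9])c1`

`C/[N:7]=[CH:3]/[O:9][CH:6]=O>>C[N:7]([CH:3]=[O:9])[CH:6]=O`

Read from left to right, both reactions drawn here are of one class: each is a Mumm rearrangement.

The single change between the two structures is the group on C6: the 3-methoxyphenyl member carries a 3-methoxyphenyl ring there, and the hydrogen member carries a hydrogen atom. The rest of the two reactants is identical. In each, a methyl group stands on N7, N7 is double-bonded to C3, C3 bears one hydrogen and is single-bonded to O9, and O9 is joined to C6, the carbon of a carbonyl group. In both reactions this acyl group migrates from O9 to N7. The N7-C6 bond forms and the O9-C6 bond breaks. In the same step, C3-O9 rises to a double bond and C3-N7 drops to a single bond. The varied group sits directly on C6, the atom at which one bond forms and another breaks. The methoxy group of the 3-methoxyphenyl member stands meta to C6 on the ring. Each product is an imide, in which N7 carries the methyl group, C6 and C3, and C3 is now a formyl carbon. In the hydrogen member, C6 is a formyl carbon as well; in the 3-methoxyphenyl member, it is the carbonyl carbon of an aroyl group.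

No lower barrier is named where the two lie within 1.0 kcal/mol; the barriers are given in electronic energy, in the gas phase; the two barriers have the same kind of zero: the reactant at its lowest located minimum; one set of geometries, from B3LYP-D3(BJ)/def2-SVP, serves both levels. The barriers at B3LYP/def2-SVP are 25.3 kcal/mol for the 3-methoxyphenyl member and 23.0 kcal/mol for the hydrogen member; the gap is 2.3 kcal/mol, and the lower barrier is the hydrogen member's. At B3LYP-D3(BJ)/def2-SVP one finds a barrier of 23.4 kcal/mol for the 3-methoxyphenyl member and of 22.8 kcal/mol for the hydrogen member: 0.6 kcal/mol apart, and so too close to call. With the change of level the 3-methoxyphenyl member's barrier moves by -1.9 kcal/mol and the hydrogen member's by -0.2 kcal/mol; the gap, the hydrogen member's barrier less the 3-methoxyphenyl member's, goes from -2.3 kcal/mol to -0.6 kcal/mol: a move of 1.7 kcal/mol. With 136 pairs of 109 reactions of this class counted, barriers move by 1.3 kcal/mol in the median, gaps by 0.6 kcal/mol, each taken without its sign; in eight of ten pairs the gap moves by 1.4 kcal/mol at most; 92 of the pairs have a gap that is called at B3LYP/def2-SVP: at B3LYP-D3(BJ)/def2-SVP the order is kept in 67 of these, turned round in none and too close to call in 25; this pair is among those counted. When a further pair of the class is taken up, the estimate of the gap at B3LYP-D3(BJ)/def2-SVP is the gap at B3LYP/def2-SVP, to within 1.4 kcal/mol in eight cases of ten; against a gap's 0.6 kcal/mol, a barrier's own median move is 1.3 kcal/mol: twice as much or more; the 1.4 kcal/mol comes from the spread of the gaps' moves and says nothing of the error of either level. Here the gap moves by 1.7 kcal/mol, which is beyond the allowance of 1.4 kcal/mol; the pair's order, called at B3LYP/def2-SVP, comes too close to call at B3LYP-D3(BJ)/def2-SVP.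

How often such an estimate holds was counted on some computed cases of the class; for further cases it may hold less often.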